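`C/[C:3]([CH-:8][N+:6]#[C:7]C(F)F)=[N:9]\c1ccccc1`

A: I keep seeing several numbers quoted for one saddle point, so what does "the barrier" of this ring closure actually mean?

B: Let us begin with the bonds. The bond to be made is C7-N9, and none has to be broken outright in the step as drawn: `C/[C:3]([CH-:8][N+:6]#[C:7]C(F)F)=[N:9]\c1ccccc1>>C[c:3]1[cH:8][n:6][c:7](C(F)F)[n:9]1-c1ccccc1`. Around that new bond the drawn pattern shifts: C7-N6 goes from triple to double, C3-N9 drops to a single bond, and C8-C3 rises to a double bond. The reactant carries a formal positive charge on N6 and a formal negative charge on C8, and the product carries neither. C7 bears the difluoromethyl group, C3 a methyl group and N9 a phenyl ring. The product has a five-membered ring. The step drawn here, read from left to right, is a ring closure of a C-imidoyl nitrile ylide to an imidazole.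

Two questions are open. How high does the saddle point lie above the starting minimum? And how does that height move with the kind of energy, the level and the medium?

Before any number, a convention: energies are given in electronic energy at ωB97M-V/def2-TZVP//B3LYP-D3(BJ)/def2-SVP in the gas phase and a barrier is counted from the minimum at the reactant end of the path, unless something else is named. On that footing the calculation finds a 1.4 kcal/mol barrier above the minimum at the reactant end of the path, in electronic energy at ωB97M-V/def2-TZVP//B3LYP-D3(BJ)/def2-SVP in the gas phase.

Now walk from one kind of energy to the next. Next in line comes a 1.3 kcal/mol barrier above the minimum at the reactant end of the path, in electronic energy with zero-point energy at ωB97M-V/def2-TZVP//B3LYP-D3(BJ)/def2-SVP in the gas phase. The enthalpy step brings a 0.8 kcal/mol barrier above the minimum at the reactant end of the path, in enthalpy at ωB97M-V/def2-TZVP//B3LYP-D3(BJ)/def2-SVP in the gas phase.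

Next comes the quantity that enters a rate expression: the height of the saddle point once thermal motion and the count of accessible states at both ends are included. The calculation places it at a 2.5 kcal/mol barrier above the minimum at the reactant end of the path, in free energy (harmonic, 1 atm) at ωB97M-V/def2-TZVP//B3LYP-D3(BJ)/def2-SVP in the gas phase. A different treatment of the low modes brings a 2.1 kcal/mol barrier above the minimum at the reactant end of the path, in free energy (low modes after Grimme, 1 atm) at ωB97M-V/def2-TZVP//B3LYP-D3(BJ)/def2-SVP in the gas phase. With the standard state changed as well, there stands a 2.1 kcal/mol barrier above the minimum at the reactant end of the path, in free energy (low modes after Grimme, 1 M) at ωB97M-V/def2-TZVP//B3LYP-D3(BJ)/def2-SVP in the gas phase.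

Now hold the geometries fixed and change the level. On the geometries optimised at B3LYP-D3(BJ)/def2-SVP, the saddle point's and those of the minima on both sides, the barrier in electronic energy above the minimum at the reactant end of the path in the gas phase comes to 1.3 kcal/mol at B3LYP-D3(BJ)/def2-SVP, 2.0 kcal/mol at M06-2X/6-31G(d), 1.4 kcal/mol at PBE0-D3(BJ)/def2-SVP, 1.6 kcal/mol at ωB97X-D/6-311+G(d,p) and 1.4 kcal/mol at ωB97M-V/def2-TZVP.

The continuum solvent models close the survey. One solvent comes first. At B3LYP-D3(BJ)/def2-SVP, in electronic energy, a conductor-like polarizable continuum model of acetonitrile in place of the gas phase raises the barrier, counted from the minimum at the reactant end of the path, by 1.2 kcal/mol. A second solvent stands beside it. At B3LYP-D3(BJ)/def2-SVP, in electronic energy, a conductor-like polarizable continuum model of toluene in place of the gas phase moves the barrier, counted from the minimum at the reactant end of the path, by 0.6 kcal/mol: the two values count as about the same.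

And where does the step lead? The ring closure ends with a -64.8 kcal/mol reaction energy between the minima at the two ends of the path, in electronic energy at ωB97M-V/def2-TZVP//B3LYP-D3(BJ)/def2-SVP in the gas phase.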